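A: How far has each of the three changing bonds come at the saddle point when the vinyl group leaves one ring carbon for the carbonyl carbon next to it?

B: Draw it before we ask for numbers. What is the reactant?

A: `C=[CH:3][C@:1]1(N)[C:7](=O)[C@H:4]1N`, a ring of three carbons: C1, C7 and C4. C7 is the carbonyl carbon. C1 bears an amino group and the vinyl group, attached through C3. C4 bears a hydrogen and a second amino group.

B: And the product?

A: `C=[CH:3][C:7](=O)/[C:1](N)=[CH:4]/N`, an open chain. The ring is gone. C7 holds its oxygen, keeps its bond to C1 and is bonded to C3.

B: So list the changes.

A: C7-C4 breaks, which opens the ring. C1-C3 breaks, and C7-C3 forms, so the vinyl group sits on the neighbouring carbon. C1-C4 is drawn single in the reactant and rises to a double bond in the product.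

B: The reacting atoms are C1, C3, C7 and C4, a ring of four at the transition state. C3 has to be held between C1 and C7 there. How is it placed between them?

A: The calculation gives C1-C3 at the transition state, 1.98 Å, is longer than C7-C3, 1.71 Å.

B: And the ring bond that must open?

A: The calculation puts a C7-C4 distance of 1.59 Å at the transition state.

B: Distances alone do not say what share of its change a bond has made. What do you count with?

A: A note on the measures: bond orders are Wiberg bond orders in the IAO basis and charges are IAO charges, at B3LYP-D3(BJ)/def2-SVP on the data set's geometries. For the ring bond, C7-C4 has made 20% of its change in bond order at the transition state. For the vinyl shift, C1-C3 has made 66% of its change in bond order, and C7-C3 has made 58% of its change in bond order.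

B: How does the ring opening stand against the shift, then?

A: By the calculation, C1-C3 is further along than C7-C4 at the transition state, and at the transition state, C7-C3 is further along than C7-C4.

B: What about the bond that is double in the product?

A: The calculation finds a C1-C4 bond order of 0.93 at the transition state.

B: With C3 held between two carbons, where does the charge sit?

A: The calculation gives C3 with a charge of -0.16 e and C7 with a charge of 0.28 e.

B: Which side does the saddle point look like overall?

A: Averaged, the three forming and breaking bonds have made 48% of their change in bond order on average, and the saddle point is central.

B: Now the energies. State the convention.

A: For what comes next, the level is B3LYP-D3/TZVP in the gas phase and the energies are given in electronic energy, unless something else is named; a barrier is counted from the reactant as the data set optimised it on its own. The energies are the RGD1 data set's own, at B3LYP-D3/TZVP; the set assigned the saddle point to this reaction with a trained classifier and reports no path followed from it at a DFT level; bond orders and charges are ours, at B3LYP-D3(BJ)/def2-SVP on the data set's geometries. The data set lists this step in the opposite direction: the side told here as the reactant is the one that it lists as the product, and the barrier told here is counted from the data set's own energies of the saddle point and of that side.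

B: How high is the climb?

A: The calculation gives a 48.3 kcal/mol barrier in electronic energy at B3LYP-D3/TZVP in the gas phase (above the reactant as the data set optimised it on its own).

B: A three-membered ring is traded for an open chain with a new double bond. How do the two sides compare?

A: The calculation gives a reaction energy of -43.9 kcal/mol in electronic energy at B3LYP-D3/TZVP in the gas phase (between the molecules of the two sides, each as the data set optimised it on its own).

B: And the way back?

A: For the back reaction the calculation gives a 92.2 kcal/mol reverse barrier in electronic energy at B3LYP-D3/TZVP in the gas phase (above the product as the data set optimised it on its own).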